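The step as drawn is `c1ccc([C:1]#[N+:7][S-:2])cc1.c1cc([CH:3]=[CH2:6])co1>>c1ccc([C:1]2=[N:7][S:2][CH2:6][C@@H:3]2c2ccoc2)cc1`. A phenyl ring sits on C1, which is bound to N7, and N7 carries S2 at the end of the chain. The formal charges stand as plus on N7 and minus on S2. A furan ring sits on C3, and its neighbour C6 is a bare methylene end.

Which bonds change? C1-C3 and S2-C6 form. C3-C6 drops to a single bond, and C1-N7 is drawn triple on the left and double on the right. The product holds a five-membered ring. As drawn, from left to right, this step is a 1,3-dipolar cycloaddition of a nitrile sulfide to an alkene.

How high should the barrier be? The forecaster reasoned that the phenyl group on C1 would stabilize the dipole and keep the barrier from being very low. The forecaster thought that the furan on C3 would make the alkene electron-rich and lower the barrier. The forecaster argued that joining C1 to C3 and S2 to the methylene end was the electronically unfavoured pairing and would push the barrier up. Even so, the forecaster judged that the high reactivity of nitrile sulfides would outweigh that penalty.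

What should the whole step release? The forecaster expected a release of energy because two sigma bonds would replace two pi bonds and the nitrile sulfide would be a high-energy species. The forecaster thought that the weak carbon-sulfur bond and the lost conjugation between furan and alkene would temper that release.

Now the calculation. Unless something else is named, an energy here is an electronic energy at ωB97M-V/def2-TZVP on geometries from B3LYP-D3(BJ)/def2-SVP in the gas phase and a barrier is counted from the separated molecules. The calculation gives a 7.6 kcal/mol barrier in electronic energy above the separated molecules at ωB97M-V/def2-TZVP//B3LYP-D3(BJ)/def2-SVP in the gas phase. The blind forecast of 11.0 kcal/mol for the barrier in electronic energy above the separated molecules at ωB97M-V/def2-TZVP//B3LYP-D3(BJ)/def2-SVP in the gas phase was 3.4 kcal/mol too high.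

Does that number stay put when the kind of energy changes? Zero-point energy comes in next, with an 8.4 kcal/mol barrier in electronic energy with zero-point energy above the separated molecules at ωB97M-V/def2-TZVP//B3LYP-D3(BJ)/def2-SVP in the gas phase. Enthalpy then brings an 8.0 kcal/mol barrier in enthalpy above the separated molecules at ωB97M-V/def2-TZVP//B3LYP-D3(BJ)/def2-SVP in the gas phase. The free energy of activation is the difference in Gibbs free energy between the saddle point and the separated molecules. The harmonic treatment yields a 21.0 kcal/mol barrier in free energy (harmonic, 1 atm) above the separated molecules at ωB97M-V/def2-TZVP//B3LYP-D3(BJ)/def2-SVP in the gas phase. The treatment of the low modes after Grimme yields a 22.0 kcal/mol barrier in free energy (low modes after Grimme, 1 atm) above the separated molecules at ωB97M-V/def2-TZVP//B3LYP-D3(BJ)/def2-SVP in the gas phase. The other standard state gives a 19.1 kcal/mol barrier in free energy (harmonic, 1 M) above the separated molecules at ωB97M-V/def2-TZVP//B3LYP-D3(BJ)/def2-SVP in the gas phase. On that standard state the Grimme treatment gives a 20.1 kcal/mol barrier in free energy (low modes after Grimme, 1 M) above the separated molecules at ωB97M-V/def2-TZVP//B3LYP-D3(BJ)/def2-SVP in the gas phase.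

Where does the step lead? The path ends with a reaction energy that comes to -30.4 kcal/mol in electronic energy between the minima at the two ends of the path at B3LYP-D3(BJ)/def2-SVP in the gas phase. It also ends with a reaction energy that comes to -40.6 kcal/mol in electronic energy between the minima at the two ends of the path at ωB97M-V/def2-TZVP//B3LYP-D3(BJ)/def2-SVP in the gas phase. The step comes out with a reaction energy that comes to -49.7 kcal/mol in electronic energy between the separate, relaxed molecules of the two sides at ωB97M-V/def2-TZVP//B3LYP-D3(BJ)/def2-SVP in the gas phase. The blind forecast of -47.0 kcal/mol for the reaction energy in electronic energy between the separate, relaxed molecules of the two sides at ωB97M-V/def2-TZVP//B3LYP-D3(BJ)/def2-SVP in the gas phase was 2.7 kcal/mol too high.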